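In `[CH2:1]=[CH:4][CH2:3][O:8][c:11]1cc[cH:7][c:10](C(=O)OCC)[cH:5]1` the ether oxygen O8 stands on the ring carbon C11 and carries the allyl group through its methylene carbon C3, with C4 in the middle of that group and C1 at its alkene end. The ring carbon C5 lies between C11 and C10, and C10 bears the ester group. In `[CH2:3]=[CH:4][CH2:1][C@@H:5]1[C:11](=[O:8])C=C[CH:7]=[C:10]1C(=O)OCC` the allyl group has moved to C5, which now carries one hydrogen, and C11 is a ketone carbon. The drawings fix the main changes: the new bond C5-C1 forms and O8-C3 breaks. C11-O8 rises to a double bond, C3-C4 rises to a double bond, and C4-C1 drops to a single bond. The optimised transition state has a boat-shaped ring of six of the labelled atoms, and a bond that changes lies outside it.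

How high is this saddle point? A sceptic wants two things settled before accepting any figure: which kind of energy is meant, and where the count begins. Unless something else is named, an energy here is an electronic energy at ωB97M-V/def2-TZVP on geometries from B3LYP-D3(BJ)/def2-SVP in the gas phase, and a barrier is counted from the reactant at its lowest located minimum. On that footing the step carries a barrier in electronic energy above the reactant at its lowest located minimum at ωB97M-V/def2-TZVP//B3LYP-D3(BJ)/def2-SVP in the gas phase that comes to 44.0 kcal/mol.

What happens once zero-point motion is counted? The step then has a barrier in electronic energy with zero-point energy above the reactant at its lowest located minimum at ωB97M-V/def2-TZVP//B3LYP-D3(BJ)/def2-SVP in the gas phase that comes to 42.3 kcal/mol. Enthalpy needs its own check, and the calculation provides a barrier in enthalpy above the reactant at its lowest located minimum at ωB97M-V/def2-TZVP//B3LYP-D3(BJ)/def2-SVP in the gas phase that comes to 42.1 kcal/mol. What about free energy? The harmonic treatment yields a barrier in free energy (harmonic, 1 atm) above the reactant at its lowest located minimum at ωB97M-V/def2-TZVP//B3LYP-D3(BJ)/def2-SVP in the gas phase that comes to 43.1 kcal/mol. Does the handling of the low modes matter? Grimme's treatment yields a barrier in free energy (low modes after Grimme, 1 atm) above the reactant at its lowest located minimum at ωB97M-V/def2-TZVP//B3LYP-D3(BJ)/def2-SVP in the gas phase that comes to 42.7 kcal/mol.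

The standard state of a free energy fixes the reference condition for each species, and for dissolved species that condition is a set concentration in place of a set pressure. With that change, the harmonic treatment gives a barrier in free energy (harmonic, 1 M) above the reactant at its lowest located minimum at ωB97M-V/def2-TZVP//B3LYP-D3(BJ)/def2-SVP in the gas phase that comes to 43.1 kcal/mol, and the low-mode treatment gives a barrier in free energy (low modes after Grimme, 1 M) above the reactant at its lowest located minimum at ωB97M-V/def2-TZVP//B3LYP-D3(BJ)/def2-SVP in the gas phase that comes to 42.7 kcal/mol.

One question remains: from where is the count taken? This step involves one molecule alone, and every barrier so far has used the zero already named. The path from the saddle point ends in a minimum of its own at the reactant end. Counted from there, the step has a barrier in electronic energy above the minimum at the reactant end of the path at ωB97M-V/def2-TZVP//B3LYP-D3(BJ)/def2-SVP in the gas phase that comes to 43.7 kcal/mol.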